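Look at the two molecules. The ketone `CC(=O)Cc1ccco1` has a methyl group and a methylene group bearing a furan ring on its carbonyl carbon, and `[BH3-][NH3+]` has boron and nitrogen joined, each with three hydrogens. With labels, the step is `[BH3-:4][NH3+:8].C[C:7](Cc1ccco1)=[O:9]>>[BH2:4][NH2:8].C[C@@H:7](Cc1ccco1)[OH:9]`. C7 carries the methyl and methylene groups, and O9 is doubly bonded to it. On the other molecule, B4 holds H4 and N8 holds H8.

As drawn, from left to right, this step is a transfer of two hydrogens from an amine borane to a carbonyl group.

H4-C7 and H8-O9 form, B4-H4 and H8-N8 break, and C7-O9 drops to a single bond.

The forecaster judged the ketone to be an ordinary one with two alkyl-type groups. It reasoned that such a ketone would be less electrophilic than an aldehyde, and it thought that this would push the barrier upward. The forecaster expected the move of hydrogen to carbon to be the harder of the two motions. It pictured a partly charge-separated geometry on the way up. For the overall change, the forecaster reasoned that turning the amine borane into its product would cost little. It expected the change from ketone to alcohol to be clearly favourable. It concluded that the step should run distinctly downhill.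

Now to the energies: unless something else is named, an energy here is an electronic energy at ωB97M-V/def2-TZVP on geometries from B3LYP-D3(BJ)/def2-SVP in the gas phase, and a barrier is counted from the separated molecules. The calculation finds a barrier in electronic energy above the separated molecules at ωB97M-V/def2-TZVP//B3LYP-D3(BJ)/def2-SVP in the gas phase that comes to 4.8 kcal/mol. The blind forecast of 24.0 kcal/mol for the barrier in electronic energy above the separated molecules at ωB97M-V/def2-TZVP//B3LYP-D3(BJ)/def2-SVP in the gas phase came out 19.2 kcal/mol too high.

With zero-point energy included, the step shows a barrier in electronic energy with zero-point energy above the separated molecules at ωB97M-V/def2-TZVP//B3LYP-D3(BJ)/def2-SVP in the gas phase that comes to 4.6 kcal/mol. Going from electronic energy to enthalpy at B3LYP-D3(BJ)/def2-SVP in the gas phase lowers the barrier, counted from the separated molecules, by 1.4 kcal/mol, leaving a barrier in enthalpy above the separated molecules at ωB97M-V/def2-TZVP//B3LYP-D3(BJ)/def2-SVP in the gas phase that comes to 3.4 kcal/mol. Free energy comes next, with a barrier in free energy (harmonic, 1 atm) above the separated molecules at ωB97M-V/def2-TZVP//B3LYP-D3(BJ)/def2-SVP in the gas phase that comes to 17.0 kcal/mol. Going from electronic energy to free energy (harmonic, 1 atm) at B3LYP-D3(BJ)/def2-SVP in the gas phase raises the barrier, counted from the separated molecules, by 12.2 kcal/mol. Treating the low modes after Grimme leaves a barrier in free energy (low modes after Grimme, 1 atm) above the separated molecules at ωB97M-V/def2-TZVP//B3LYP-D3(BJ)/def2-SVP in the gas phase that comes to 16.9 kcal/mol.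

A standard state is the reference concentration at which a free energy is counted: for dissolved molecules, a fixed number of moles per litre.

On the molar scale, the harmonic treatment has a barrier in free energy (harmonic, 1 M) above the separated molecules at ωB97M-V/def2-TZVP//B3LYP-D3(BJ)/def2-SVP in the gas phase that comes to 15.1 kcal/mol. The Grimme treatment on that scale has a barrier in free energy (low modes after Grimme, 1 M) above the separated molecules at ωB97M-V/def2-TZVP//B3LYP-D3(BJ)/def2-SVP in the gas phase that comes to 15.0 kcal/mol.

The overall step carries a -21.3 kcal/mol reaction energy in electronic energy between the separate, relaxed molecules of the two sides at ωB97M-V/def2-TZVP//B3LYP-D3(BJ)/def2-SVP in the gas phase. On that balance, the blind forecast of -22.0 kcal/mol for the reaction energy in electronic energy between the separate, relaxed molecules of the two sides at ωB97M-V/def2-TZVP//B3LYP-D3(BJ)/def2-SVP in the gas phase came out 0.7 kcal/mol too low, which counts as a hit.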